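Look at the reacting atoms in `Cc1ccc(-c2ccc(-[c:6]3[n:5][n:7][n:4](C)[n:2]3)o2)cc1>>Cc1ccc(-c2ccc([C:6]#[N+:2][N-:4]C)o2)cc1.[N:5]#[N:7]`: C6 carries a furan ring, the opposite position of that furan bears a methylphenyl group, and N4 carries a methyl group. N2 lies next to both C6 and N4, while N5 and N7 carry no group at all. The reactant holds a five-membered ring of one carbon and four nitrogens. What has to be known about the change? C6-N5 and N4-N7 break, N5 and N7 leave as dinitrogen, and C6, N2 and N4 stay behind as a three-atom chain.

As drawn, from left to right, this step is a loss of dinitrogen from a 2,5-disubstituted tetrazole to a nitrile imine.

What should this cost? The forecaster reasoned that opening this stable ring would cost a great deal, and that the strong triple bond of dinitrogen would repay only part of that cost. The forecaster judged the nitrile imine to be a high-energy fragment, so the products should stand above the reactant in electronic energy. It reasoned that the step would need strong heating. It expected the furan group on C6 to trim the barrier a little.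

Before any number can be trusted, what exactly is being quoted? What follows is electronic energy at ωB97M-V/def2-TZVP on geometries from B3LYP-D3(BJ)/def2-SVP in the gas phase wherever nothing else is named, with each barrier counted from the minimum at the reactant end of the path. The calculation gives a barrier in electronic energy above the minimum at the reactant end of the path at ωB97M-V/def2-TZVP//B3LYP-D3(BJ)/def2-SVP in the gas phase that comes to 51.2 kcal/mol. As for the height of the saddle point, the blind forecast of 38.0 kcal/mol for the barrier in electronic energy above the minimum at the reactant end of the path at ωB97M-V/def2-TZVP//B3LYP-D3(BJ)/def2-SVP in the gas phase lies 13.2 kcal/mol under the calculated value.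

Is that the whole story of the climb, or does its value depend on the kind of energy? With zero-point energy included, the calculation has a barrier in electronic energy with zero-point energy above the minimum at the reactant end of the path at ωB97M-V/def2-TZVP//B3LYP-D3(BJ)/def2-SVP in the gas phase that comes to 47.4 kcal/mol. Enthalpy brings a barrier in enthalpy above the minimum at the reactant end of the path at ωB97M-V/def2-TZVP//B3LYP-D3(BJ)/def2-SVP in the gas phase that comes to 48.1 kcal/mol. Free energy brings a barrier in free energy (harmonic, 1 atm) above the minimum at the reactant end of the path at ωB97M-V/def2-TZVP//B3LYP-D3(BJ)/def2-SVP in the gas phase that comes to 46.5 kcal/mol. Treating the low modes after Grimme yields a barrier in free energy (low modes after Grimme, 1 atm) above the minimum at the reactant end of the path at ωB97M-V/def2-TZVP//B3LYP-D3(BJ)/def2-SVP in the gas phase that comes to 46.7 kcal/mol.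

One convention still needs checking. The standard state of a free energy for dissolved species is the reference concentration at which every species is counted, a molar one in place of a pressure. On the molar state, the harmonic treatment shows a barrier in free energy (harmonic, 1 M) above the minimum at the reactant end of the path at ωB97M-V/def2-TZVP//B3LYP-D3(BJ)/def2-SVP in the gas phase that comes to 46.5 kcal/mol. The low modes after Grimme, on that same state, show a barrier in free energy (low modes after Grimme, 1 M) above the minimum at the reactant end of the path at ωB97M-V/def2-TZVP//B3LYP-D3(BJ)/def2-SVP in the gas phase that comes to 46.7 kcal/mol.

Does the value depend on the method too? On the geometries optimised at B3LYP-D3(BJ)/def2-SVP, the saddle point's and those of the minima on both sides, the barrier in electronic energy above the minimum at the reactant end of the path in the gas phase comes to 43.4 kcal/mol at B3LYP-D3(BJ)/def2-SVP, 49.8 kcal/mol at M06-2X/6-311+G(d,p), 50.4 kcal/mol at M06-2X/def2-TZVP, 52.3 kcal/mol at PBE0-D3(BJ)/def2-SVP and 51.2 kcal/mol at ωB97M-V/def2-TZVP. What does each shift from the geometry's own level amount to? Set against B3LYP-D3(BJ)/def2-SVP, M06-2X/6-311+G(d,p)//B3LYP-D3(BJ)/def2-SVP raises the barrier, counted from the minimum at the reactant end of the path, by 6.4 kcal/mol, both in electronic energy in the gas phase. With the triple-zeta basis, set against B3LYP-D3(BJ)/def2-SVP, M06-2X/def2-TZVP//B3LYP-D3(BJ)/def2-SVP raises the barrier, counted from the minimum at the reactant end of the path, by 7.0 kcal/mol, both in electronic energy in the gas phase. The remaining comparison is this one: set against B3LYP-D3(BJ)/def2-SVP, PBE0-D3(BJ)/def2-SVP//B3LYP-D3(BJ)/def2-SVP raises the barrier, counted from the minimum at the reactant end of the path, by 8.9 kcal/mol, both in electronic energy in the gas phase.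

What does a surrounding continuum do? Going from the gas phase to a conductor-like polarizable continuum model of acetonitrile at B3LYP-D3(BJ)/def2-SVP, in electronic energy, raises the barrier, counted from the minimum at the reactant end of the path, by 3.5 kcal/mol, and going from the gas phase to the SMD (solvation model based on density) continuum model of acetonitrile at B3LYP-D3(BJ)/def2-SVP, in electronic energy, raises the barrier, counted from the minimum at the reactant end of the path, by 4.5 kcal/mol. The second medium needs the same check: going from the gas phase to a conductor-like polarizable continuum model of toluene at B3LYP-D3(BJ)/def2-SVP, in electronic energy, raises the barrier, counted from the minimum at the reactant end of the path, by 1.9 kcal/mol, and going from the gas phase to the SMD (solvation model based on density) continuum model of toluene at B3LYP-D3(BJ)/def2-SVP, in electronic energy, raises the barrier, counted from the minimum at the reactant end of the path, by 2.7 kcal/mol.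

Where does the step lead? The step shows a 21.3 kcal/mol reaction energy in electronic energy between the minima at the two ends of the path at B3LYP-D3(BJ)/def2-SVP in the gas phase. It also shows a 23.5 kcal/mol reaction energy in electronic energy between the minima at the two ends of the path at ωB97M-V/def2-TZVP//B3LYP-D3(BJ)/def2-SVP in the gas phase. The blind forecast of 12.0 kcal/mol for the reaction energy in electronic energy between the minima at the two ends of the path at ωB97M-V/def2-TZVP//B3LYP-D3(BJ)/def2-SVP in the gas phase lies 11.5 kcal/mol under the calculated value.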